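`[N-:3]=[N+:2]=[N-:1].Fc1c(F)c(F)[c:8]([F:5])c(F)c1F`

To the forecaster the drawn structures showed a substitution on a ring: an anion of three nitrogen atoms in a row meets a six-membered carbon ring that carries a fluorine on every carbon. The terminal nitrogen N3 has to bond to the ring carbon C8, and the fluorine F5 has to leave that same carbon as an anion. Written out with its labels, the step is `[N-:3]=[N+:2]=[N-:1].Fc1c(F)c(F)[c:8]([F:5])c(F)c1F>>Fc1c(F)c(F)[c:8]([N:3]=[N+:2]=[N-:1])c(F)c1F.[F-:5]`.

What would set the height of the barrier? The forecaster reasoned that the five fluorine atoms that stay on the ring pull electron density out of it, so that the negative charge arriving with the nucleophile would be steadied. It thought that this should make the climb easier than on a ring without such substituents. Against this, the forecaster judged the anion a delocalised nucleophile that the polar medium would hold comfortably in the complex, so that the barrier should not vanish either.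

Where along the way would the saddle point lie? The forecaster argued that the attack on the ring should be the hard part and that the fluoride would depart only once the new bond had largely organised itself. It therefore expected the bond from carbon to fluorine to be stretched only somewhat from its resting length, while the bond from nitrogen to carbon should still be long. A geometry closer to the starting side than to the product side was what the forecaster pictured.

Now to the calculation, and the names come to begin with: partner A is `[N-:3]=[N+:2]=[N-:1]`, which bears N1, N2 and N3, and partner B is `Fc1c(F)c(F)[c:8]([F:5])c(F)c1F`, which bears F5 and C8.

How long is the new bond at the saddle point? The optimised structure has N3-C8 at 1.73 Å at the transition state, and the path ends with N3-C8 at 1.39 Å at the product end of the path. On this distance, the blind forecast of 2.00 Å for N3-C8 at the transition state is 0.27 Å longer than the calculated value.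

What of the bond to the leaving fluorine? The path starts from C8-F5 at 1.33 Å at the reactant end of the path, and the saddle point shows C8-F5 at 1.43 Å at the transition state. The forecast of 1.49 Å for C8-F5 is 0.06 Å longer than the calculated value and counts as a hit.

How far have the two bonds come in terms of electrons? A word on the measure is needed here: the charges are IAO charges and the bond orders are of Wiberg's kind, in the IAO basis, at B3LYP-D3(BJ)/ma-def2-SVP (no p functions on hydrogen). By that measure the saddle point has N3-C8 with a bond order of 0.59 at the transition state and C8-F5 with a bond order of 0.76. Set against the whole change of each bond, N3-C8 stands at 54% of its change in bond order, whereas C8-F5 stands at 20% of its change in bond order. For the pair, the two forming and breaking bonds have made 37% of their change in bond order on average. As to where the saddle point sits on the path, the blind forecast that the transition state would be early holds: this is an early transition state.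

Which partner pays for reaching this geometry? Energies enter at this point, and their convention is this: unless something else is named, an energy here is an electronic energy at ωB97X-D/def2-TZVP on geometries from B3LYP-D3(BJ)/ma-def2-SVP (no p functions on hydrogen) in a conductor-like polarizable continuum model of dimethyl sulfoxide, and a barrier is counted from the complex of the two partners; the geometries were optimised in that medium too. Splitting the saddle point into its two pieces, the electronic distortion energy of partner B at B3LYP-D3(BJ)/ma-def2-SVP (no p functions on hydrogen) in a conductor-like polarizable continuum model of dimethyl sulfoxide, 26.7 kcal/mol, is larger than that of partner A, 1.6 kcal/mol. Against that cost stands an electronic interaction energy of -8.1 kcal/mol between the two distorted partners at the transition state at B3LYP-D3(BJ)/ma-def2-SVP (no p functions on hydrogen) in a conductor-like polarizable continuum model of dimethyl sulfoxide.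

How high, finally, is the climb, and how does it depend on the functional? Four of the functionals can be named in turn. The geometry level itself yields a 23.4 kcal/mol barrier in electronic energy above the complex of the two partners at B3LYP-D3(BJ)/ma-def2-SVP (no p functions on hydrogen) in a conductor-like polarizable continuum model of dimethyl sulfoxide. A second functional returns a 23.9 kcal/mol barrier in electronic energy above the complex of the two partners at PBE0-D3(BJ)/def2-TZVP//B3LYP-D3(BJ)/ma-def2-SVP (no p functions on hydrogen) in a conductor-like polarizable continuum model of dimethyl sulfoxide. A third comes to a 25.2 kcal/mol barrier in electronic energy above the complex of the two partners at M06-2X/def2-TZVP//B3LYP-D3(BJ)/ma-def2-SVP (no p functions on hydrogen) in a conductor-like polarizable continuum model of dimethyl sulfoxide, and a fourth to a 25.5 kcal/mol barrier in electronic energy above the complex of the two partners at ωB97M-V/def2-TZVP//B3LYP-D3(BJ)/ma-def2-SVP (no p functions on hydrogen) in a conductor-like polarizable continuum model of dimethyl sulfoxide. The reference functional of this text arrives at a 28.4 kcal/mol barrier in electronic energy above the complex of the two partners at ωB97X-D/def2-TZVP//B3LYP-D3(BJ)/ma-def2-SVP (no p functions on hydrogen) in a conductor-like polarizable continuum model of dimethyl sulfoxide. Regarding that height, the blind forecast of 20.0 kcal/mol for the barrier in electronic energy above the complex of the two partners at ωB97X-D/def2-TZVP//B3LYP-D3(BJ)/ma-def2-SVP (no p functions on hydrogen) in a conductor-like polarizable continuum model of dimethyl sulfoxide lies 8.4 kcal/mol under the calculated value.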